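In `c1ccc([C:4]#[N+:8][S-:2])cc1.CC(C)O[CH:3]=[CH2:6]>>CC(C)O[C@H:3]1[S:2][N:8]=[C:4](c2ccccc2)[CH2:6]1` two bonds have to be made, C4-C6 and S2-C3. Neither molecule is drawn as coming apart. C6-C3 drops to a single bond, and C4-N8 is drawn triple on the left and double on the right. The step drawn here, read from left to right, is a 1,3-dipolar cycloaddition of a nitrile sulfide to an alkene.

Reading the two partners as a bench chemist does, the left-hand molecule has a phenyl group on C4, a formal plus on N8 and a formal minus on S2. The other partner has an isopropoxy group on C3, and C6 is its bare methylene end. So S2 has to reach the carbon that bears the oxygen, while C4 has to reach the methylene end. The product is a neutral ring of five atoms, S2, N8, C4, C6 and C3, with the phenyl group still on C4 and the isopropoxy group still on C3.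

How high is the climb from the two separate molecules to the saddle point? How much does that number depend on the level chosen? The saddle point and the minima on both sides were optimised at B3LYP-D3(BJ)/def2-SVP, and the other two levels are single points on those geometries. The setting, unless another is named: electronic energy, B3LYP-D3(BJ)/def2-SVP, the gas phase, with a barrier measured from the separated molecules. The geometry's own level returns a 2.6 kcal/mol barrier at B3LYP-D3(BJ)/def2-SVP in the gas phase, in electronic energy, above the separated molecules. The second level brings a 2.3 kcal/mol barrier at PBE0-D3(BJ)/def2-SVP//B3LYP-D3(BJ)/def2-SVP in the gas phase, in electronic energy, above the separated molecules. The third level, which has a basis set of its own, brings an 8.2 kcal/mol barrier at M06-2X/6-311+G(d,p)//B3LYP-D3(BJ)/def2-SVP in the gas phase, in electronic energy, above the separated molecules.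

Now the reaction energies, for the closing of the ring, in the same order of levels. The geometry's own level returns a reaction energy of -43.1 kcal/mol at B3LYP-D3(BJ)/def2-SVP in the gas phase, in electronic energy, between the separate, relaxed molecules of the two sides. Next comes a reaction energy of -52.1 kcal/mol at PBE0-D3(BJ)/def2-SVP//B3LYP-D3(BJ)/def2-SVP in the gas phase, in electronic energy, between the separate, relaxed molecules of the two sides. The third level brings a reaction energy of -46.0 kcal/mol at M06-2X/6-311+G(d,p)//B3LYP-D3(BJ)/def2-SVP in the gas phase, in electronic energy, between the separate, relaxed molecules of the two sides.

Back to the barrier, with the geometry's own level as the reference. How far does each of the other two levels stand from it? For the second level, from B3LYP-D3(BJ)/def2-SVP to PBE0-D3(BJ)/def2-SVP//B3LYP-D3(BJ)/def2-SVP the barrier, counted from the separated molecules, moves by 0.3 kcal/mol: the two values count as about the same; both barriers are in electronic energy in the gas phase. For the third level, from B3LYP-D3(BJ)/def2-SVP to M06-2X/6-311+G(d,p)//B3LYP-D3(BJ)/def2-SVP the barrier, counted from the separated molecules, rises by 5.6 kcal/mol; both barriers are in electronic energy in the gas phase.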